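In `CC(C)/[CH:3]=[S+:8]/[O-:5].CS(=O)(=O)[C:7](C)=[CH2:6]>>CC(C)[C@H:3]1[S:8][O:5][C@:7](C)(S(C)(=O)=O)[CH2:6]1`, two bonds have to be made, C3-C6 and O5-C7, and none breaks as drawn: C3-S8 drops to a single bond and C6-C7 drops to a single bond. As drawn, from left to right, this step is a 1,3-dipolar cycloaddition of a sulfine (a thiocarbonyl oxide) to an alkene. The sulfine is drawn as a chain of three atoms, C3, S8 and O5, with a double bond between C3 and S8, a positive formal charge on S8 and a negative formal charge on O5. C3, the carbon end of this chain, bears one hydrogen and an isopropyl group, and O5 is its terminal atom. S8-O5 is drawn as a single bond on both sides of the arrow. The alkene is drawn with its double bond between C6 and C7. C6 is a methylene end with two hydrogens. C7 bears a methyl group and a methylsulfonyl group, whose sulfur is joined directly to C7 and carries two oxygens and another methyl group. The two ends of the chain meet the two ends of the alkene: C3 bonds to C6, and O5 bonds to C7. The product holds a new saturated ring of five atoms, running C3, C6, C7, O5 and S8, and both formal charges are gone. In this ring C3 is a stereocentre bearing the hydrogen and the isopropyl group, C7 is a second stereocentre bearing the methyl and methylsulfonyl groups, and S8, now neutral, is bonded to C3 and O5 alone. On geometries from B3LYP-D3(BJ)/def2-SVP throughout: electronic energies in the gas phase, with barriers from the complex of the two partners. Counted from the separated molecules this step's barrier at B3LYP-D3(BJ)/def2-SVP is 1.1 kcal/mol: the two first bind to a complex 14.3 kcal/mol below them, and it is from that complex that the climb to the saddle point starts; so the barriers here count from it. The depth of the complex is no sharp number here: in a double-zeta basis close partners borrow each other's basis functions, and that lowers both the complex and the transition state by a few kcal/mol against the separated molecules. At B3LYP-D3(BJ)/def2-SVP this step's barrier is 15.4 kcal/mol, at ωB97M-V/def2-TZVP 22.5 kcal/mol: a move by +7.1 kcal/mol. Eight of ten of the 450 steps of its class computed alike show a move between +7.0 kcal/mol and +8.9 kcal/mol, with a median of +8.0 kcal/mol: this step lies inside that span. What to allow for on a next step of this class computed alike: 1.0 kcal/mol around the barrier at B3LYP-D3(BJ)/def2-SVP with the class's median added, as in eight of ten or more of these steps. On this step itself 15.4 kcal/mol with the median added gives 23.4 kcal/mol, 0.9 kcal/mol from the 22.5 kcal/mol at ωB97M-V/def2-TZVP: within that allowance; without the median added the miss is 7.1 kcal/mol; this step is one of the 450 steps counted.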